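What does it cost to close a five-membered ring from a three-atom chain and a cyano group?

The step is drawn as `C[C:3]#[N+:5][N-:6]c1ccc(C#N)cc1.FC(F)(F)[C:4]#[N:7]>>C[c:3]1[n:5][n:6](-c2ccc(C#N)cc2)[c:4](C(F)(F)F)[n:7]1`. The step drawn here, read from left to right, is a 1,3-dipolar cycloaddition of a nitrile imine to a cyano group. Partner A is `C[C:3]#[N+:5][N-:6]c1ccc(C#N)cc1`, which bears C3, N5 and N6, and partner B is `[N:7]#[C:4]C(F)(F)F`, which bears C4 and N7.

Which bonds have to form? C3 of partner A has to bond to N7 of partner B, and N6 of partner A has to bond to C4 of partner B. The new bonds are C3-N7 and N6-C4. C3-N5 is drawn triple in partner A and N7-C4 is drawn triple in partner B, and both end up inside the ring. In the chain of partner A, N5 carries a positive formal charge and N6 a negative one.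

Which groups sit on the reacting atoms? C3 carries a methyl group, N6 a benzene ring with a second cyano group on it, and C4 a trifluoromethyl group. The two ends of the chain therefore bear different groups, and the question is how each new bond develops at the saddle point.

How far apart are the reacting atoms at the transition state? The optimised structure has lengths of 2.21 Å for C3-N7 and 2.22 Å for N6-C4 at the transition state. The finished ring has C3-N7 at 1.37 Å at the product end of the path and N6-C4 at 1.37 Å.

How much of each new bond exists at that point? Here by bond order is meant the Wiberg bond order in the IAO basis, by charge the IAO charge, at B3LYP-D3(BJ)/def2-SVP. The calculation finds a C3-N7 bond order of 0.22 at the transition state and an N6-C4 bond order of 0.23. C3-N7 stands at 16% of its change in bond order, and N6-C4 stands at 17% of its change in bond order. At the transition state, N6-C4 and C3-N7 are about equally far along.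

And the two bonds drawn triple? The same structure has a C3-N5 bond order of 2.19 at the transition state and an N7-C4 bond order of 2.64. The transition state is early, and the path has a single stage.

Which partner gives electrons as the atoms meet? The frontier orbitals offer two pairings, and the gap from the HOMO of partner A to the LUMO of partner B at B3LYP-D3(BJ)/def2-SVP, 4.9 eV, is smaller than the gap from the HOMO of partner B to the LUMO of partner A at B3LYP-D3(BJ)/def2-SVP, 9.2 eV. In the charges, partner A has given up 0.12 e of charge at the transition state, and partner B has taken up 0.12 e of charge at the transition state.

How high is the pass? The setting, unless another is named: electronic energy, B3LYP-D3(BJ)/def2-TZVP//B3LYP-D3(BJ)/def2-SVP, the gas phase, with a barrier measured from the separated molecules. The calculation gives a barrier that comes to 1.0 kcal/mol above the separated molecules, in electronic energy at B3LYP-D3(BJ)/def2-TZVP//B3LYP-D3(BJ)/def2-SVP in the gas phase. Partners that have already settled into a complex face a barrier that comes to 7.3 kcal/mol above the complex of the two partners, in electronic energy at B3LYP-D3(BJ)/def2-TZVP//B3LYP-D3(BJ)/def2-SVP in the gas phase.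

Where does the step end? The closed ring comes with a reaction energy of -75.2 kcal/mol between the separate, relaxed molecules of the two sides, in electronic energy at B3LYP-D3(BJ)/def2-TZVP//B3LYP-D3(BJ)/def2-SVP in the gas phase.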